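The question is by which four paths `C=CC(=C)Cl` and `C=C1CC(=O)OC1=O` can combine, how high each barrier is, and how the transition states differ.

In `Cl[C:7]([CH:3]=[CH2:2])=[CH2:5]` the chlorine sits on C7, an inner carbon of the diene. C7 is double-bonded to the methylene end C5, and it is single-bonded to C3, which carries one hydrogen and is double-bonded to the methylene end C2. C5 is thus bonded directly to C7, and C2 is reached through C3. In `O=C1C[C:1](=[CH2:6])C(=O)O1` the double bond runs from C1 to the methylene end C6. C1 is a ring atom: a carbonyl carbon and a ring methylene stand on it, and C6 bears hydrogens alone.

Two bonds form on every path, and the fork lies in which two. In the para pairing, `Cl[C:7]([CH:3]=[CH2:2])=[CH2:5].O=C1C[C:1](=[CH2:6])C(=O)O1>>O=C1C[C@@:1]2(C(=O)O1)[CH2:2][CH:3]=[C:7](Cl)[CH2:5][CH2:6]2`, C2-C1 and C5-C6 form. In the meta pairing, `Cl[C:7]([CH:3]=[CH2:2])=[CH2:5].O=C1C[C:1](=[CH2:6])C(=O)O1>>O=C1C[C@:1]2(C(=O)O1)[CH2:5][C:7](Cl)=[CH:3][CH2:2][CH2:6]2`, C2-C6 and C5-C1 form. In the para product `O=C1C[C@:1]2([CH2:2][CH:3]=[C:7](Cl)[CH2:5][CH2:6]2)C(=O)O1` the ring carbon C1 stands across the new ring from C7, and in the meta product `O=C1C[C@:1]2([CH2:6][CH2:2][CH:3]=[C:7](Cl)[CH2:5]2)C(=O)O1` C5 alone lies between C1 and C7. In both pairings C3-C7 rises to a double bond, C2-C3 drops to a single bond, C7-C5 drops to a single bond and C1-C6 drops to a single bond. Each pairing comes in an endo and an exo form, which gives the endo para, exo para, endo meta and exo meta paths. At the transition state the reacting atoms form a ring of six atoms on each of them.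

From these structures the forecaster expected the chlorine on C7 to enlarge the orbital coefficient at the remote end C2, which is probably mistaken, as a chlorine there should enlarge the HOMO coefficient at the adjacent end C5. The forecaster reasoned that the best orbital match would pair C2 with C1 and C5 with C6. It expected both para paths to lie below both meta paths, with regiochemistry as the dominant factor. The forecaster argued that the endo form should allow contact between a carbonyl group and the diene. It expected endo below exo within each pair, by a margin smaller than the split between para and meta.

What follows is electronic energy at ωB97M-V/def2-TZVP on geometries from B3LYP-D3(BJ)/def2-SVP in the gas phase wherever nothing else is named, with each barrier counted from the separated molecules. On the sequence of the four barriers, the blind forecast that the barriers would rise in the order the endo para path, the exo para path, the endo meta path and the exo meta path does not hold: in rising order of the barrier in electronic energy above the separated molecules at ωB97M-V/def2-TZVP//B3LYP-D3(BJ)/def2-SVP in the gas phase: the exo para path, 16.3 kcal/mol, and the endo para path, 16.6 kcal/mol, and the exo meta path, 16.8 kcal/mol, about the same; the endo meta path, 18.1 kcal/mol.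

Within the para pair, the barrier in electronic energy above the separated molecules at ωB97M-V/def2-TZVP//B3LYP-D3(BJ)/def2-SVP in the gas phase of the exo para path and that of the endo para path lie 0.3 kcal/mol apart, which counts as about the same. The exo para path and the endo para path lie too close to name a winner. Across the series the calculation finds a range of 1.8 kcal/mol between the lowest and the highest value of the barrier in electronic energy above the separated molecules at ωB97M-V/def2-TZVP//B3LYP-D3(BJ)/def2-SVP in the gas phase in the series.

The transition states can now be compared through their two forming bonds. For the para pairing the calculation locates 2.58 Å for C2-C1 and 2.05 Å for C5-C6 at the transition state of the endo para path. Its exo partner has 2.56 Å for C2-C1 and 2.05 Å for C5-C6 at the transition state of the exo para path. For the meta pairing the optimised structures have 2.09 Å for C2-C6 and 2.48 Å for C5-C1 at the transition state of the endo meta path, and 2.10 Å for C2-C6 and 2.47 Å for C5-C1 at the transition state of the exo meta path.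

Distance is one measure of each new bond, and bond order is the other. Bond orders are Wiberg bond orders in the IAO basis, at B3LYP-D3(BJ)/def2-SVP. Taking the para pairing, C5-C6 has made 47% of its change in bond order at the transition state of the endo para path, and C2-C1 has made 22% of its change in bond order. At the transition state of the endo para path, C2-C1 is less advanced than C5-C6. Turning to the exo form, C5-C6 has made 47% of its change in bond order at the transition state of the exo para path, and C2-C1 has made 23% of its change in bond order. C5-C6 is further along than C2-C1 at the transition state of the exo para path.

In the meta pairing, C2-C6 has made 44% of its change in bond order at the transition state of the endo meta path, and C5-C1 has made 25% of its change in bond order. At the transition state of the endo meta path, C2-C6 is further along than C5-C1. For its exo partner, C2-C6 has made 44% of its change in bond order at the transition state of the exo meta path, and C5-C1 has made 26% of its change in bond order. In terms of distance, C5-C1 at the transition state of the exo meta path, 2.47 Å, is longer than C2-C6, 2.10 Å.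

As to position on the path, the transition state is early in all four paths. For the overall reaction from the two molecules to each product, in rising order of the reaction energy in electronic energy between the separate, relaxed molecules of the two sides at ωB97M-V/def2-TZVP//B3LYP-D3(BJ)/def2-SVP in the gas phase: the endo meta path, -48.3 kcal/mol, and the exo meta path, -48.3 kcal/mol, about the same; the endo para path, -47.2 kcal/mol, and the exo para path, -47.2 kcal/mol, about the same.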